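What can be read off the drawings before any number is asked for? The methyl member is `C[n:7]1c[cH:3][cH:9][c:5]1O`, and its step is `C[n:7]1c[cH:3][cH:9][c:5]1O>>C[N:7]1C=[C-:3][CH2:9][C+:5]1O`. The hydrogen member is `O[c:5]1[cH:9][cH:3]c[nH:7]1`, and its step is `O[c:5]1[cH:9][cH:3]c[nH:7]1>>O[C+:5]1[CH2:9][C-:3]=C[NH:7]1`. In both a five-membered ring carries a hydroxyl group on C5, and N7 is bonded to C5. H3 leaves C3 for the neighbouring C9: C3-H3 breaks and C9-H3 forms, and the three atoms make up the ring of the transition state. The product is drawn with a positive formal charge on C5 and a negative one on C3. The one group that varies sits on N7, next to C5 and apart from the three atoms that trade the hydrogen.

What would one guess from that alone? The forecaster reasoned that the lone pair on the nitrogen would be the main support for the positive charge growing on C5. It thought that a methyl group would make this lone pair more available than a hydrogen would. The forecaster held that the delocalised reactant would profit less from this than the localised cation. It expected the effect to be small, since the forecaster judged the group to be remote from the migrating hydrogen.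

How high are the barriers? For what follows, energies are given in electronic energy at ωB97M-V/def2-TZVP//B3LYP-D3(BJ)/def2-SVP in the gas phase, unless something else is named, and a barrier is counted from the minimum at the reactant end of the path. On which member comes first, the forecast that the methyl member would have the lower barrier holds: the barrier for the methyl member, 80.2 kcal/mol, is lower than that for the hydrogen member, 81.9 kcal/mol. At this level, the barrier of the methyl member lies 1.7 kcal/mol below that of the hydrogen member. On the size of the gap, the forecast of 2.0 kcal/mol for the gap by which the methyl member would lie below the other came out 0.3 kcal/mol too large, which counts as a hit.

What does each transition state look like? Here the charges are IAO charges and the bond orders are of Wiberg's kind, in the IAO basis, at B3LYP-D3(BJ)/def2-SVP. The calculation finds that the transition state is late in both members. At this level, the two members are about the same in the mean share of their change in bond order that the two forming and breaking bonds have made, the charge on H3, the charge on C3, the charge on C9 and the synchronicity, all at the transition state.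

Where does each step end? At this level, the reaction energy in electronic energy between the minima at the two ends of the path at ωB97M-V/def2-TZVP//B3LYP-D3(BJ)/def2-SVP in the gas phase for the hydrogen member, 68.9 kcal/mol, is higher than that for the methyl member, 66.2 kcal/mol. What comes with the lower barrier in this pair?

In this pair the lower barrier at ωB97M-V/def2-TZVP goes with the lower reaction energy between the minima at the two ends of the path.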